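Which groups sit on the reacting atoms? In `CC/[CH:3]=[N+:8](/C)[O-:2]`, C3 carries an ethyl group and one hydrogen. N8 next to it bears a methyl group and the positive charge, and O2 bears the negative charge. In `C[Se][CH:4]=[CH2:9]`, C4 carries a methylseleno group, and C9 is a bare methylene end. The step as drawn is `CC/[CH:3]=[N+:8](/C)[O-:2].C[Se][CH:4]=[CH2:9]>>CC[C@H:3]1[N:8](C)[O:2][CH2:9][C@@H:4]1[Se]C`.

As drawn, from left to right, this step is a 1,3-dipolar cycloaddition of a nitrone to an alkene.

Which bonds must change? The new bonds are C3-C4 and O2-C9. C3-N8 drops to a single bond, and C4-C9 drops to a single bond. The product `CC[C@@H:3]1[C@@H:4]([Se]C)[CH2:9][O:2][N:8]1C` holds a five-membered ring of C3, N8, O2, C9 and C4.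

How high should the barrier be from the structures alone? The forecaster reasoned that the orbital gap between the partners would not be small. The selenium group was expected to raise the alkene orbital and lower the barrier slightly. The forecaster argued that the substituents on the reacting carbons would add a cost.

What should the step release? The forecaster reasoned that trading two pi bonds for two sigma bonds would make the step exothermic. It expected a small loss from the ethyl and selenium groups on neighbouring ring carbons.

How high is the climb in the calculation? Energies are given in electronic energy at ωB97M-V/def2-TZVP//B3LYP-D3(BJ)/def2-SVP in the gas phase and a barrier is counted from the separated molecules, unless something else is named. The calculation arrives at a 13.9 kcal/mol barrier at ωB97M-V/def2-TZVP//B3LYP-D3(BJ)/def2-SVP in the gas phase, in electronic energy, above the separated molecules. The blind forecast of 15.0 kcal/mol for the barrier in electronic energy above the separated molecules at ωB97M-V/def2-TZVP//B3LYP-D3(BJ)/def2-SVP in the gas phase lies 1.1 kcal/mol over the calculated value and counts as a hit.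

What does the level of theory do to this number? On the geometries optimised at B3LYP-D3(BJ)/def2-SVP, the saddle point's and those of the minima on both sides, the barrier in electronic energy above the separated molecules in the gas phase comes to 9.2 kcal/mol at B3LYP-D3(BJ)/def2-SVP, 16.8 kcal/mol at B3LYP/6-31G(d), 7.8 kcal/mol at B3LYP-D3(BJ)/6-31G(d), 12.2 kcal/mol at PBE0-D3(BJ)/def2-TZVP and 13.9 kcal/mol at ωB97M-V/def2-TZVP. Taken one at a time, set against B3LYP-D3(BJ)/def2-SVP, B3LYP/6-31G(d)//B3LYP-D3(BJ)/def2-SVP raises the barrier, counted from the separated molecules, by 7.6 kcal/mol; both barriers are in electronic energy in the gas phase. Next in the row, set against B3LYP-D3(BJ)/def2-SVP, B3LYP-D3(BJ)/6-31G(d)//B3LYP-D3(BJ)/def2-SVP lowers the barrier, counted from the separated molecules, by 1.4 kcal/mol; both barriers are in electronic energy in the gas phase. The third comparison reads differently again: set against B3LYP-D3(BJ)/def2-SVP, PBE0-D3(BJ)/def2-TZVP//B3LYP-D3(BJ)/def2-SVP raises the barrier, counted from the separated molecules, by 3.0 kcal/mol; both barriers are in electronic energy in the gas phase.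

What does a surrounding medium do? With acetonitrile, the barrier, counted from the separated molecules, rises by 3.8 kcal/mol on the way from the gas phase into a conductor-like polarizable continuum model of acetonitrile, at B3LYP-D3(BJ)/def2-SVP, in electronic energy. The second acetonitrile model has its own figure: the barrier, counted from the separated molecules, rises by 2.8 kcal/mol on the way from the gas phase into the SMD (solvation model based on density) continuum model of acetonitrile, at B3LYP-D3(BJ)/def2-SVP, in electronic energy. With toluene, the barrier, counted from the separated molecules, rises by 2.0 kcal/mol on the way from the gas phase into a conductor-like polarizable continuum model of toluene, at B3LYP-D3(BJ)/def2-SVP, in electronic energy. The second toluene model completes the set: the barrier, counted from the separated molecules, rises by 1.4 kcal/mol on the way from the gas phase into the SMD (solvation model based on density) continuum model of toluene, at B3LYP-D3(BJ)/def2-SVP, in electronic energy.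

Where does the step lead? The path has a -26.7 kcal/mol reaction energy at ωB97M-V/def2-TZVP//B3LYP-D3(BJ)/def2-SVP in the gas phase, in electronic energy, between the minima at the two ends of the path. The same minima show a -20.3 kcal/mol reaction energy at B3LYP-D3(BJ)/def2-SVP in the gas phase, in electronic energy, between the minima at the two ends of the path. The two sides show a -31.0 kcal/mol reaction energy at ωB97M-V/def2-TZVP//B3LYP-D3(BJ)/def2-SVP in the gas phase, in electronic energy, between the separate, relaxed molecules of the two sides. The blind forecast of -30.0 kcal/mol for the reaction energy in electronic energy between the separate, relaxed molecules of the two sides at ωB97M-V/def2-TZVP//B3LYP-D3(BJ)/def2-SVP in the gas phase lies 1.0 kcal/mol over the calculated value and counts as a hit.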